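`CC(C)C[C:9]#[CH:2].C[B:3](Cl)[Cl:6]`

Two bonds have to be made, C9-B3 and C2-Cl6, and one has to be broken, B3-Cl6, in `CC(C)C[C:9]#[CH:2].C[B:3](Cl)[Cl:6]>>CC(C)C/[C:9](=[CH:2]/[Cl:6])[B:3](C)Cl`. The step drawn here, read from left to right, is a haloboration of an alkyne, boron and the halogen adding to one side over four centres. The alkyne `[CH:2]#[C:9]CC(C)C` is terminal: C2 is the end carbon and carries one hydrogen, while C9 is the inner carbon and carries an isobutyl group through its methylene carbon. The boron reagent, methylboron dichloride `C[B:3](Cl)[Cl:6]`, has three groups on B3: a methyl group, Cl6 and a second chlorine. The triple bond between C9 and C2 becomes a double bond. The product `C[B:3](Cl)/[C:9](=[CH:2]\[Cl:6])CC(C)C` is an alkenyl boron compound: C9 now bears boron beside its isobutyl group, C2 bears Cl6 beside its hydrogen, and B3 bears C9 in place of Cl6, next to its methyl group and the second chlorine. Counted from the separated molecules: electronic energies, gas phase, geometries from B3LYP-D3(BJ)/def2-SVP throughout. This step's barrier is 15.4 kcal/mol at B3LYP-D3(BJ)/def2-SVP and 18.8 kcal/mol at B3LYP-D3(BJ)/def2-TZVP: it moves by +3.4 kcal/mol. The class's own record, 87 steps computed alike: a median move of +4.1 kcal/mol, eight of ten from +2.8 kcal/mol to +5.2 kcal/mol: this step lies inside that span. The barrier at B3LYP-D3(BJ)/def2-TZVP of a next step computed alike is estimated by its barrier at B3LYP-D3(BJ)/def2-SVP with the class's median added, give or take 1.3 kcal/mol: among the steps counted the allowance covered eight of ten or more. Left as it stands, this step's 15.4 kcal/mol at B3LYP-D3(BJ)/def2-SVP lies 3.4 kcal/mol from its barrier at B3LYP-D3(BJ)/def2-TZVP; after the median is added the sum, 19.5 kcal/mol, stands 0.7 kcal/mol away, within the allowance. This step is itself among the 87 steps counted.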